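The reaction as drawn is `Clc1ccc([CH:2]=[N+:8]=[N-:3])cc1.FC(F)(F)OC[C:5]#[CH:6]>>FC(F)(F)OC[C:5]1=[CH:6][C@H:2](c2ccc(Cl)cc2)[N:8]=[N:3]1`. In the diazo compound, C2 carries a hydrogen and a para-chlorophenyl ring, and it is bonded to N8, which in turn is bonded to the terminal N3. In the alkyne, C6 carries a hydrogen, and C5 carries a methylene group that bears the trifluoromethoxy group. The new bonds are C2-C6 and N3-C5, C2-N8 drops to a single bond, C5-C6 drops from a triple to a double bond, and a ring of five atoms closes with C2 as its tetrahedral carbon. As drawn, from left to right, this step is a 1,3-dipolar cycloaddition of a diazo compound to an alkyne.

From these structures the forecaster expected the trifluoromethoxy group to make the alkyne a somewhat better partner for the diazo carbon. The forecaster reasoned that the methylene between them would blunt this effect. The forecaster thought the aryl ring would delocalize the dipole and reduce its reactivity. The chloro substituent should stabilize the diazo compound slightly and push the barrier up a little. The forecaster expected a barrier in the range of diazo compounds with unactivated alkynes. The forecaster reasoned that trading two pi bonds for two sigma bonds should make the step exothermic. It reasoned that a tetrahedral carbon in the ring would hold back part of the stabilization a tautomer could reach.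

For the numbers that follow, energies are given in electronic energy at ωB97M-V/def2-TZVP//B3LYP-D3(BJ)/def2-SVP in the gas phase and a barrier is counted from the separated molecules, unless something else is named. The calculation finds a 13.3 kcal/mol barrier in electronic energy above the separated molecules at ωB97M-V/def2-TZVP//B3LYP-D3(BJ)/def2-SVP in the gas phase. The blind forecast of 17.0 kcal/mol for the barrier in electronic energy above the separated molecules at ωB97M-V/def2-TZVP//B3LYP-D3(BJ)/def2-SVP in the gas phase lies 3.7 kcal/mol over the calculated value.

Zero-point energy comes next, with a 14.1 kcal/mol barrier in electronic energy with zero-point energy above the separated molecules at ωB97M-V/def2-TZVP//B3LYP-D3(BJ)/def2-SVP in the gas phase. Enthalpy brings a 13.8 kcal/mol barrier in enthalpy above the separated molecules at ωB97M-V/def2-TZVP//B3LYP-D3(BJ)/def2-SVP in the gas phase. The next term is the activation quantity that enters a rate constant, taken at a stated temperature and standard state. The harmonic treatment of the vibrations arrives at a 25.8 kcal/mol barrier in free energy (harmonic, 1 atm) above the separated molecules at ωB97M-V/def2-TZVP//B3LYP-D3(BJ)/def2-SVP in the gas phase. The treatment of the low modes is the next choice, and it yields a 27.7 kcal/mol barrier in free energy (low modes after Grimme, 1 atm) above the separated molecules at ωB97M-V/def2-TZVP//B3LYP-D3(BJ)/def2-SVP in the gas phase. The standard state is the last choice, where the harmonic treatment has a 23.9 kcal/mol barrier in free energy (harmonic, 1 M) above the separated molecules at ωB97M-V/def2-TZVP//B3LYP-D3(BJ)/def2-SVP in the gas phase. The low-mode treatment there has a 25.8 kcal/mol barrier in free energy (low modes after Grimme, 1 M) above the separated molecules at ωB97M-V/def2-TZVP//B3LYP-D3(BJ)/def2-SVP in the gas phase.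

The path ends with a reaction energy that comes to -51.2 kcal/mol in electronic energy between the minima at the two ends of the path at ωB97M-V/def2-TZVP//B3LYP-D3(BJ)/def2-SVP in the gas phase. The same pair of minima has a reaction energy that comes to -45.8 kcal/mol in electronic energy between the minima at the two ends of the path at B3LYP-D3(BJ)/def2-SVP in the gas phase. The separated molecules have a reaction energy that comes to -55.4 kcal/mol in electronic energy between the separate, relaxed molecules of the two sides at ωB97M-V/def2-TZVP//B3LYP-D3(BJ)/def2-SVP in the gas phase. The blind forecast of -45.0 kcal/mol for the reaction energy in electronic energy between the separate, relaxed molecules of the two sides at ωB97M-V/def2-TZVP//B3LYP-D3(BJ)/def2-SVP in the gas phase lies 10.4 kcal/mol over the calculated value.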